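What changes between the two sides of this step, and what does the calculation give for it?

Take the groups at the reacting atoms, as the drawing gives them: `CC(C)C[C:2](=[CH2:7])[CH2:5][O:9][S@:4](C)=O>>CC(C)C[C:2]([CH2:7][S@@:4](C)(=O)=[O:9])=[CH2:5]`. On the left, S4 carries a methyl group, a doubly bonded oxygen and O9, and O9 links it to the methylene carbon C5. C5 stands on C2, which also carries an isobutyl group and a double bond to the terminal methylene carbon C7. As drawn, from left to right, this step is a [2,3] rearrangement of an allyl sulfinate to an allyl sulfone.

On the right, S4 has four partners: the methyl group, two oxygens, each drawn with a double bond, one of them O9, and the carbon C7. The new bond is C7-S4, and C5-O9 is gone. C2-C5 rises to a double bond, C7-C2 drops to a single bond, and O9-S4 rises to a double bond. C5 is now the terminal methylene carbon, and C7 is the methylene carbon between C2 and S4. At the transition state the reacting atoms C7, C2, C5, O9 and S4 form a ring of five atoms.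

The geometries come from B3LYP-D3(BJ)/def2-SVP and stay the same at both levels; reaction energies are differences between the reactant and the product, each at its lowest located minimum; all energies are electronic energies in the gas phase. For this step the calculation gives a reaction energy of 2.7 kcal/mol at B3LYP-D3(BJ)/def2-SVP and of -12.4 kcal/mol at B3LYP-D3(BJ)/def2-TZVP: a shift of -15.1 kcal/mol; the reaction energy's sign turns between the two levels. For this class (97 counted steps), the shift has a median of -14.5 kcal/mol, eight of ten from -15.4 kcal/mol to -13.2 kcal/mol; this step, one of those counted, lies inside that span. For a further step in this class, the estimate of the reaction energy at B3LYP-D3(BJ)/def2-TZVP is the value at B3LYP-D3(BJ)/def2-SVP less 14.5 kcal/mol, give or take 1.3 kcal/mol, as far as that span reaches from the median; that margin is on the change of level alone. Applied to this step, the rule turns 2.7 kcal/mol into -11.8 kcal/mol (less 14.5 kcal/mol), where B3LYP-D3(BJ)/def2-TZVP gives -12.4 kcal/mol, 0.6 kcal/mol away, inside the margin.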